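A methyl group and a hydroxyl group sit on one nitrogen, and a lone hydrogen on the other, in the reaction as drawn, `[H]/[N:6]=[CH:9]/[N:1](O)[CH3:8]>>O/[N:1]=[CH:9]/[NH:6][CH3:8]`. What changes in this step is this: a carbon-nitrogen bond forms, a carbon-nitrogen bond breaks, a carbon-nitrogen single bond becomes a double bond and a carbon-nitrogen double bond becomes a single bond; the class of this step holds steps that start from one molecule, taken from a public data set and computed anew, that share one pattern of such changes with it. Membership goes by the changing bonds and by which of them share an atom, not by what else the molecule bears; the largest member has 9 non-hydrogen atoms. The reactant is one open-chain molecule in which C9, bearing one hydrogen, stands between two nitrogens. N6 is joined to C9 by the drawn double bond and carries one hydrogen. N1 is joined to C9 by a single bond and carries three substituents in all: C9, the methyl carbon C8 and the hydroxyl oxygen. C8 bears three hydrogens and has N1 as its one bond to a non-hydrogen atom. The methyl group is the group that changes its nitrogen: C8-N1 breaks and C8-N6 forms in the same step. N1 and N6 stand one atom apart, and at the saddle point the reacting atoms C8, N1, C9 and N6 form a ring of four atoms. N1-C9 rises to a double bond and C9-N6 drops to a single bond. The product is an open chain whose new features are the C8-N6 bond and the double bond between N1 and C9: N6 now bears its hydrogen, the methyl group and C9, and N1 bears the hydroxyl group and C9. B3LYP-D3(BJ)/def2-SVP for energies, geometries and harmonic frequencies alike, an ideal gas at 298.15 K and 1 atm; in this class one molecule passes through the saddle point, and barriers count from the minimum at the reactant end of the path. The Gibbs free energy of activation is the electronic barrier plus the changes in zero-point energy and thermal enthalpy, plus the entropy term, which is minus the temperature times the change in entropy. This step's barrier: 72.1 kcal/mol in electronic energy, 69.6 kcal/mol in free energy; the correction is -2.5 kcal/mol. 76 steps of the class are counted: their median correction is -1.8 kcal/mol, and four of five run from -3.2 kcal/mol to -0.7 kcal/mol; this step's correction lies inside that range. To estimate a further step of this class, take 1.8 kcal/mol off its electronic barrier and expect to be within 1.4 kcal/mol, as for at least four in five counted steps. Here: 70.3 kcal/mol with the median correction, 69.6 kcal/mol by the calculation: 0.7 kcal/mol apart, inside the margin.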